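`C/[CH:3]=[N+:9](/C)[O-:6].C[C:2]#[C:7]Br`

Let us draw the ring on the board before anything else. Five atoms carry the whole event: C3, N9 and O6 from one molecule, C2 and C7 from the other. The three-atom partner is `C/[CH:3]=[N+:9](/C)[O-:6]`, with a formal positive charge on N9 and a formal negative charge on O6; C3 holds a methyl group and a hydrogen, and N9 holds a methyl group of its own. The two-atom partner is `C[C:2]#[C:7]Br`, where C2 bears the methyl group and C7 bears the bromine. The product we are heading for is `C[C@H:3]1[N:9](C)[O:6][C:2](C)=[C:7]1Br`, a five-membered ring as drawn.

Now we mark the bonds. C3-C7 forms, and O6-C2 forms; these two close the ring. Inside the three-atom partner, C3-N9 drops to a single bond. In the other partner, C7-C2 goes from the triple bond as drawn to the double bond of the product. The formal charges on N9 and O6 are gone in the product.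

So we have questions to write beside the drawing. Where do the atoms of the two new bonds stand at the reactant end of the path, and where at the product end? Where along the way does the transition state lie? How high is the climb to it? Does the path have one stage or several?

Two conventions before we walk. For anything we say about bonding, bond orders are Wiberg bond orders in the IAO basis. For the heights, energies are given in electronic energy at B3LYP-D3(BJ)/def2-SVP in the gas phase, unless something else is named, and a barrier is counted from the complex of the two partners.

We start at the reactant end and look at the two gaps, the one between C3 and C7 and the one between O6 and C2. There, 3% into the stretch of the path in which the bonds change, the electronic energy at B3LYP-D3(BJ)/def2-SVP in the gas phase stands at 9.1 kcal/mol above the complex of the two partners; C3-C7 is 2.68 Å long (bond order 0.06), O6-C2 is 2.50 Å long (0.06).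

From here we keep our eyes on the same two distances and ask where the top of the profile sits. In the calculation, the transition state lies at 36% of the stretch of the path in which the bonds change. At that place, 36% into the stretch of the path in which the bonds change, the electronic energy at B3LYP-D3(BJ)/def2-SVP in the gas phase stands at 16.4 kcal/mol above the complex of the two partners; C3-C7 is 2.22 Å long (bond order 0.31), O6-C2 is 2.20 Å long (0.26). As a verdict on position, judged by how far the bond changes have come, the transition state is early.

How high is that, stated as a barrier? The path's own top amounts to a 16.4 kcal/mol barrier in electronic energy above the complex of the two partners at B3LYP-D3(BJ)/def2-SVP in the gas phase. A second energy on the same geometries yields a 19.4 kcal/mol barrier in electronic energy above the complex of the two partners at ωB97M-V/def2-TZVP//B3LYP-D3(BJ)/def2-SVP in the gas phase.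

Next on the board is each new bond's own midpoint of change. For the carbon-carbon bond, C3-C7 is half changed at 49% of the stretch of the path in which the bonds change. For the oxygen-carbon bond, O6-C2 is half changed at 59% of that stretch.

What about the shape of the whole profile? Here the path runs in one stage.

Finally we go to the product end and look once again at the two bonds that close the ring, now as members of the drawn heterocycle. There, 98% into the stretch of the path in which the bonds change, the electronic energy at B3LYP-D3(BJ)/def2-SVP in the gas phase stands at 31.4 kcal/mol below the complex of the two partners; C3-C7 is 1.55 Å long (bond order 0.95), O6-C2 is 1.48 Å long (0.95).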